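`C[Si](C)(C)C[C:8]1=[CH:5][C@H:4](C)[O:1]1>>C[Si](C)(C)C[C:8](/[CH:5]=[CH:4]/C)=[O:1]`

`COc1ccc([C:8]2=[CH:5][C@H:4](C)[O:1]2)cc1>>COc1ccc([C:8](/[CH:5]=[CH:4]/C)=[O:1])cc1`

Taken from left to right as drawn, each of the two reactions is a four-electron ring opening of a 2H-oxete.

Start with the shared part: the (trimethylsilyl)methyl member and the 4-methoxyphenyl member have the same left-hand core, a four-membered ring of O1, C4, C5 and C8, with a double bond between C8 and C5 and a methyl group on C4. Their right-hand sides share one open chain: O1 is a carbonyl oxygen on C8, and C5 and C4 are joined by a trans double bond, with the methyl group still on C4. Bond changes, same for both: O1-C4 breaks, which opens the ring. O1-C8 rises to a double bond, C5-C4 rises to a double bond, and C8-C5 drops to a single bond. Now the one group that differs. It sits on C8, an atom whose bonds change, on each side of the arrow. In the (trimethylsilyl)methyl member, C8 carries a methylene carbon, and that carbon carries a silicon atom with three methyl groups. In the 4-methoxyphenyl member, C8 carries a benzene ring directly, with a methoxy group on the ring carbon opposite that bond.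

Lower means more negative or less positive, and a lower member is named only where the two differ by more than 1.0 kcal/mol; both reaction energies are defined alike: the difference between the reactant and the product, each at its lowest located minimum, with the left-hand side subtracted; what is compared throughout is the electronic reaction energy at B3LYP-D3(BJ)/def2-SVP; the four numbers rest on the structures optimised in the gas phase.

In the gas phase the reaction energy of the (trimethylsilyl)methyl member is -28.2 kcal/mol and that of the 4-methoxyphenyl member -27.3 kcal/mol; neither is named as the lower, since 0.9 kcal/mol is too close to call.

For the reaction energy in a conductor-like polarizable continuum model of toluene the calculation returns -29.3 kcal/mol for the (trimethylsilyl)methyl member and -28.2 kcal/mol for the 4-methoxyphenyl member: a difference of 1.1 kcal/mol, and the (trimethylsilyl)methyl member lies lower.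

The 4-methoxyphenyl member's reaction energy less the (trimethylsilyl)methyl member's equals the energy of an exchange on paper, in which the 4-methoxyphenyl member's reaction runs forwards and the (trimethylsilyl)methyl member's backwards.

As the medium changes, the (trimethylsilyl)methyl member's reaction energy shifts by -1.1 kcal/mol, the 4-methoxyphenyl member's by -0.9 kcal/mol; that takes the difference from +0.9 kcal/mol to +1.1 kcal/mol: a change of 0.2 kcal/mol.

For 368 counted pairs from 264 reactions of the class, by size, reaction energies shift by 0.5 kcal/mol in the median and differences change by 0.3 kcal/mol; eight in ten differences change by no more than 0.6 kcal/mol; a lower member can be named in the gas phase in 303 pairs: in the conductor-like model of toluene the same member is lower in 295, the other in none, and the call is too close in 8; the pairs counted for the class include this pair.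

In the case of one more pair from this class, take the difference in the conductor-like model of toluene to be its value in the gas phase: within 0.6 kcal/mol of that value eight times out of ten; the lower member stays the lower in 295 of 303 pairs that can be ranked; a difference changes by 0.3 kcal/mol in the median, a reaction energy on its own shifts by 0.5 kcal/mol: more, though not twice as much; the 0.6 kcal/mol reflects how the differences scatter, not how accurate the continuum model is.

In this pair the difference changes by 0.2 kcal/mol, within the rule's 0.6 kcal/mol; no ranking can be given in the gas phase; in the conductor-like model of toluene the (trimethylsilyl)methyl member is the lower.

How often such an estimate holds was counted on some computed cases of the class; for further cases it may hold less often.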